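Let us begin with what lay in front of the forecaster: the two structures and the bonds that change. The calculated energies and distances stayed hidden from it. On the board we put the step: `[CH2:9]=[S+:3][O-:8].c1cncc([C:5]#[CH:1])c1>>c1cncc([C:5]2=[CH:1][O:8][S:3][CH2:9]2)c1`. The step drawn here, read from left to right, is a 1,3-dipolar cycloaddition of a sulfine (a thiocarbonyl oxide) to an alkyne. Partner A is `[CH2:9]=[S+:3][O-:8]`, which bears S3, O8 and C9, and partner B is `[CH:1]#[C:5]c1cccnc1`, which bears C1 and C5.

Let us read the drawing slowly. In partner A, S3 stands between the methylene carbon C9 and O8, with a formal positive charge on S3 and a formal negative charge on O8. In partner B, the triple bond C5-C1 carries a hydrogen on C1, and C5 bears the pyridine ring. Two bonds form, C9-C5 and O8-C1, and they close a five-membered ring of C9, S3, O8, C1 and C5. C9-S3 drops to a single bond, and the triple bond C5-C1 ends as a double bond inside that ring. The pyridine ring stays on C5 as a substituent.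

What height and what shape might one draw from this alone? The forecaster reasoned that sulfines would be comparatively weak dipoles. It judged that this alkyne would not be strongly activated. It thought that bending the alkyne into a ring would cost it its linearity. From these points the forecaster inferred a barrier height, counted from the preformed complex. For the geometry the forecaster expected a central transition state. It reasoned that the carbon-oxygen distance would be the shorter of the two because a finished carbon-oxygen bond would be shorter than a carbon-carbon bond.

Now we turn to the calculation, and we start at the two ends of the path. Unless something else is named, an energy here is a free energy (harmonic, 1 atm) at M06-2X/def2-TZVP on geometries from B3LYP-D3(BJ)/def2-SVP in the gas phase, and a barrier is counted from the complex of the two partners. Across the whole step the calculation gives a reaction energy in free energy (harmonic, 1 atm) between the minima at the two ends of the path at M06-2X/def2-TZVP//B3LYP-D3(BJ)/def2-SVP in the gas phase that comes to -40.1 kcal/mol. How high is the pass between those ends? The climb comes out as a 31.1 kcal/mol barrier in free energy (harmonic, 1 atm) above the complex of the two partners at M06-2X/def2-TZVP//B3LYP-D3(BJ)/def2-SVP in the gas phase. The blind forecast of 22.0 kcal/mol for the barrier in free energy (harmonic, 1 atm) above the complex of the two partners at M06-2X/def2-TZVP//B3LYP-D3(BJ)/def2-SVP in the gas phase lies 9.1 kcal/mol under the calculated value.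

What does the path look like on the way over? The path runs in one stage, and its saddle point carries a single imaginary frequency of 495i cm-1. Of the stretching of the two forming bonds in the imaginary mode, C9-C5 makes up 55%.

Now we measure the forming bonds at that saddle point. The optimised structure has C9-C5 at 2.30 Å at the transition state. The forecast of 2.25 Å for C9-C5 is 0.05 Å shorter than the calculated value and counts as a hit. On the oxygen side we find O8-C1 at 2.03 Å. The forecast of 2.15 Å for O8-C1 is 0.12 Å longer than the calculated value and counts as a hit. In the finished ring the same two bonds stand as C9-C5 at 1.52 Å at the product end of the path and O8-C1 at 1.34 Å.

We bring in a second ruler now. Bond orders are Wiberg bond orders in the IAO basis and charges are IAO charges, at B3LYP-D3(BJ)/def2-SVP. How far has each bond come? The saddle point holds C9-C5 with a bond order of 0.31 at the transition state and O8-C1 with a bond order of 0.36. Around the ring we also note C9-S3 with a bond order of 1.42, C5-C1 with a bond order of 2.43 and S3-O8 with a bond order of 1.14. The two partners carry a net charge of -0.01 e on partner A at the transition state and a net charge of 0.01 e on partner B at the transition state. At the transition state, O8-C1 and C9-C5 are about equally far along, with a synchronicity of 0.98 at the transition state. Measured against the whole path, C9-C5 has made 30% of its change in bond order at the transition state, and O8-C1 has made 32% of its change in bond order. On average the two forming bonds stand at 31% of their change in bond order. The blind forecast that the transition state would be central does not hold: the saddle point is early.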